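Where on its path does the saddle point of this step lie, and how does that place stand among the steps of its class?

At the reactant end of the path, before any bond has started to change, two separate molecules are present, `[CH2-]/[N+](C)=C/C#N` and `C=COC`. With its atoms labelled, the reaction as drawn is `C/[N+:8]([CH2-:2])=[CH:4]\C#N.CO[CH:7]=[CH2:9]>>CO[C@H:7]1[C@@H:4](C#N)[N:8](C)[CH2:2][CH2:9]1`. The step drawn here, read from left to right, is a 1,3-dipolar cycloaddition of an azomethine ylide to an alkene.

Take the ylide at its three reacting atoms. N8 carries the formal positive charge and is bonded to C2 and C4; it also bears a methyl group. C2 is a methylene end and carries the formal negative charge. C4 is joined to N8 by a double bond as drawn, and it bears one hydrogen and a cyano group. The two carbon ends of the ylide therefore differ: C2 has two hydrogens, whereas C4 has one hydrogen and the cyano group.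

The alkene brings two reacting atoms, C7 and C9, joined by its double bond. C7 bears one hydrogen and a methoxy group, attached through oxygen. C9 is a methylene end with two hydrogens and no other substituent.

Now the bonds. Two bonds form. C4-C7 joins the cyano-bearing carbon of the ylide to the methoxy-bearing carbon of the alkene. C2-C9 joins the two methylene ends. C7-C9 drops to a single bond, and so does C4-N8. C2-N8 stands as a single bond in both drawings. No bond breaks as drawn, and every atom of the two molecules ends up in the one product.

The product `CO[C@@H:7]1[CH2:9][CH2:2][N:8](C)[C@@H:4]1C#N` holds a five-membered ring with one nitrogen atom. Going round it from N8, the ring atoms are C2, C9, C7 and C4, and the ring closes back on N8. N8 keeps its methyl group and no longer carries a formal charge. C4 keeps its cyano group and C7 its methoxy group, so these two substituents end up on neighbouring ring carbons. C2 and C9 are methylene groups of the ring, and C4 and C7 are stereocentres.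

The shape of the transition state on this path is endo. The path was followed from that saddle point down to both ends.

How far a bond has come means the share that it has made of its change in Wiberg bond order between the path's two ends; energies are electronic, at B3LYP-D3(BJ)/def2-SVP, in the gas phase, counted from the complex of the two partners. The barrier comes to 8.1 kcal/mol, the reaction energy to -41.6 kcal/mol. At the saddle point C4-C7 measures 2.56 Å (bond order 0.23) and C2-C9 measures 2.23 Å (bond order 0.35). On the mean the two forming bonds have come 30% of their way at the saddle point; the 258 steps of its class computed alike show a median of 27%, eight of ten between 20% and 30%: this step lies at the upper edge of that span. Cut in two at their median reaction energy, -43.0 kcal/mol, these steps part so: the more downhill half has its saddle points at a median of 26%, the other half at 27%: in this class the two halves do not part clearly; this step is of the less downhill half. Over 87 classes computed alike the classes' saddle points lie at a median of 27% in the most downhill third of the classes, by their median reaction energies (-107.9 kcal/mol to -31.5 kcal/mol), of 39% in the middle third and of 51% in the third at the uphill end (-9.5 kcal/mol to +39.7 kcal/mol); this step's class, at -43.0 kcal/mol, stands in the first third; for related steps textbooks know this direction, the more downhill the earlier the saddle point, as the Hammond postulate. For steps of this kind the more reliable ωB97M-V/def2-TZVP puts the reaction energy about 9 kcal/mol lower than B3LYP-D3(BJ)/def2-SVP does, which would make it about -51 kcal/mol for this step. At ωB97M-V/def2-TZVP the median reaction energy for this step's class would be about -52 kcal/mol in place of -43.0 kcal/mol.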